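Bonds to settle for this one, reading `Fc1ccc([N:7]=[N+:1]=[N-:5])cc1.C/[CH:4]=[CH:2]/C=O>>C[C@@H:4]1[N:7](c2ccc(F)cc2)[N:1]=[N:5][C@H:2]1C=O`: N7-C4 and N5-C2 are the new ones, and no bond is drawn as broken outright.

The step drawn here, read from left to right, is a 1,3-dipolar cycloaddition of an azide to an alkene.

The azide is a chain of three nitrogens. N7 is the end that carries the aryl group, a benzene ring with a fluorine atom para to N7. N1 is the middle nitrogen, drawn with the formal plus charge, and N5 is the free end, drawn with the formal minus charge. As drawn, N7 is double-bonded to N1, and N1 is double-bonded to N5.

The alkene partner is a chain of four carbons: a methyl group, then C4, then C2, then an aldehyde group. C4 and C2 share the double bond, drawn trans, and each of them holds one hydrogen. C4 carries the methyl group and C2 carries the aldehyde group, whose carbon-oxygen double bond is drawn the same on both sides of the arrow.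

N7, the nitrogen with the aryl group, bonds to C4, the carbon with the methyl group: N7-C4 forms. N5, the free end of the azide, bonds to C2, the carbon with the aldehyde group: N5-C2 forms. C4-C2 drops to a single bond. N7-N1 drops to a single bond. The formal charges on N1 and N5 are gone in the drawn product.

New in the product is a five-membered ring of three nitrogens and two carbons, closed by the two new bonds. The aryl group stays on N7, which now has three single bonds, and C4 and C2 are now stereocentres, drawn with defined configuration.

Counted from the separated molecules; in this class two molecules meet at the saddle point; all at B3LYP-D3(BJ)/def2-SVP, geometries and harmonic frequencies too, as ideal gases at 298.15 K and 1 atm each. Added here are the changes in zero-point energy and thermal enthalpy and the entropy term, which is minus the temperature times the change in entropy. This reaction's barrier: 12.1 kcal/mol in electronic energy, 25.8 kcal/mol in free energy; the correction is +13.7 kcal/mol. The entropy term alone comes to +13.0 kcal/mol: at the saddle point two molecules move as one unit, and free motion has turned into vibration. In the 470 reactions counted for this class the median correction is +13.9 kcal/mol, four in five from +12.9 kcal/mol to +15.1 kcal/mol; here it lies inside that range. Adding 13.9 kcal/mol to the electronic barrier of each of these reactions gave the one in free energy to within 1.2 kcal/mol in at least four cases in five: the margin to keep. 12.1 kcal/mol plus 13.9 kcal/mol makes 26.0 kcal/mol; computed: 25.8 kcal/mol; the gap, 0.2 kcal/mol, lies inside the margin.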